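The groups on and next to the reacting atoms can be read directly from the drawn reaction, `COC(=O)[C:4]1=[CH:7][C@H:9]2C[C@@](C)(OC)[C@@H:8]1[O:3][C:2]2=O>>COC(=O)[C:4]1=[CH:8][C@](C)(OC)C[CH:9]=[CH:7]1.O=[C:2]=[O:3]`. As drawn, from left to right, this step is a retro-Diels-Alder loss of carbon dioxide from the bicyclic adduct of a 2-pyrone and an alkene. The reactant is built on a six-membered carbon ring: C4, C7, C9, a methylene carbon, a quaternary carbon and C8, in that order. C4 bears the methyl ester group and is joined by a double bond to C7, which carries one hydrogen. C8 and C9 are the bridgeheads, each with one hydrogen. The quaternary carbon, bonded to C8, carries a methyl group and a methoxy group; the methylene carbon is bonded to C9. A two-atom lactone bridge spans the bridgeheads: O3 is bonded to C8, C2 is bonded to C9, and C2 is the carbonyl carbon, with its second oxygen drawn on a double bond. Two bonds break, C9-C2 and C8-O3, and the bridge departs as carbon dioxide, made of C2, O3 and the carbonyl oxygen. In that molecule O3-C2 rises to a double bond. In the carbon ring, C4-C8 rises to a double bond, C9-C7 rises to a double bond and C7-C4 drops to a single bond. The new diene of the product runs from C8 through C4 and C7 to C9, with the ester group on C4 and one hydrogen on each of the other three. The geometries come from B3LYP-D3(BJ)/def2-SVP; the barriers, electronic energies in the gas phase, count from the reactant at its lowest located minimum. This step's barrier reads 34.2 kcal/mol at B3LYP/def2-SVP and 34.3 kcal/mol at B3LYP-D3(BJ)/def2-SVP, a move by +0.1 kcal/mol. For that change the class's median is -0.3 kcal/mol over 244 steps computed alike; eight of ten lie between -0.7 kcal/mol and +0.2 kcal/mol; this step lies inside that span. A small median move, -0.3 kcal/mol: the allowance is what to mind; for a next step computed alike expect the barrier at B3LYP-D3(BJ)/def2-SVP within 0.5 kcal/mol of its barrier at B3LYP/def2-SVP plus the class's median: eight of ten or more of the counted steps lay inside. With nothing added this step's barriers at B3LYP/def2-SVP and at B3LYP-D3(BJ)/def2-SVP lie 0.1 kcal/mol apart; the class's median added gives a sum of 33.9 kcal/mol, 0.4 kcal/mol away: within the allowance; on this step the median added makes the miss larger, not smaller. The 244 steps counted include this step.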